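`CO/[C:1]([CH:6]=[CH2:5])=[CH:7]\CCC/[CH:9]=[CH:2]/C(F)(F)F`

Two groups stand out in this drawing, a methoxy group on C1 and a trifluoromethyl group on C2: `CO/[C:1]([CH:6]=[CH2:5])=[CH:7]\CCC/[CH:9]=[CH:2]/C(F)(F)F>>CO[C:1]1=[CH:6][CH2:5][C@H:2](C(F)(F)F)[C@H:9]2CCC[C@H:7]12`. As drawn, from left to right, this step is an intramolecular Diels-Alder reaction. C1 carries the methoxy group and a vinyl arm, in which C6 is double-bonded to the terminal methylene carbon C5, and C1 is also double-bonded to C7. The four carbons C5, C6, C1 and C7 make up the diene. The methoxy group therefore sits on an inner carbon of the diene, while its neighbour C6 bears one hydrogen. C5 is the open end of the diene. C7, the other end, bears one hydrogen and a tether of three methylene groups, which runs to C9. C9 is double-bonded to C2, and this alkene is the other reacting part of the same molecule. C9 bears one hydrogen and the tether; C2 bears one hydrogen and the trifluoromethyl group. Two bonds form: C5-C2 joins the open end of the diene to the alkene carbon with the trifluoromethyl group, and C7-C9 joins the tethered end of the diene to the tethered alkene carbon. C5-C6 drops to a single bond, C1-C7 drops to a single bond, and C2-C9 drops to a single bond. C6-C1 rises to a double bond. The product has a new six-membered ring of C1, C6, C5, C2, C9 and C7, fused along C7-C9 to a new five-membered ring made up of the tether, C7 and C9. The methoxy group now sits on a ring double bond at C1, and C2, C9 and C7 are stereocentres as drawn. Counted from the reactant at its lowest located minimum; in this class one molecule passes through the saddle point; all at B3LYP-D3(BJ)/def2-SVP in the gas phase, the geometries and harmonic frequencies too. Vibrations keep half a quantum each even at absolute zero: the zero-point energy; its change on the way to the saddle point goes into the barrier. A correction of +0.8 kcal/mol leads from 18.8 kcal/mol in electronic energy to 19.6 kcal/mol with zero-point energy. In the 338 reactions counted for this class the median correction is +0.8 kcal/mol, four in five from +0.4 kcal/mol to +1.1 kcal/mol. A margin of 0.4 kcal/mol around the electronic barrier plus 0.8 kcal/mol took in at least four in five of these reactions: keep it for a further reaction. For this reaction the sum is 19.6 kcal/mol, the computed barrier 19.6 kcal/mol: a gap of 0.0 kcal/mol, inside the margin.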